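In `C[C:3]#[N+:9][O-:2].c1coc([CH:6]=[O:5])n1>>C[C:3]1=[N:9][O:2][C@@H:6](c2ncco2)[O:5]1` two bonds have to be made, C3-O5 and O2-C6, while nothing comes apart outright: C3-N9 drops to a double bond and O5-C6 drops to a single bond. The step drawn here, read from left to right, is a 1,3-dipolar cycloaddition of a nitrile oxide to a carbonyl group.

The left side has two molecules. `C[C:3]#[N+:9][O-:2]` is acetonitrile oxide: a methyl group on C3, C3 triple-bonded to N9, and N9 joined to O2, with a formal plus charge on N9 and a formal minus charge on O2. `[O:5]=[CH:6]c1ncco1` is an aldehyde: the carbonyl carbon C6 carries one hydrogen, is double-bonded to O5, and has its remaining bond to an oxazole ring, at the ring carbon that lies between the ring nitrogen and the ring oxygen. The right side is one molecule, `C[C:3]1=[N:9][O:2][C@@H:6](c2ncco2)[O:5]1`, and it carries neither formal charge. Its new five-membered ring runs C3, N9, O2, C6, O5 and back to C3. C3 keeps the methyl group as its substituent. C6 carries its hydrogen, the oxazole ring, O2 and O5, four different groups, and the drawing gives this stereocentre one fixed configuration.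

All energies are electronic energies in the gas phase; both levels are run on one set of geometries, from B3LYP-D3(BJ)/def2-SVP; a reaction energy is the difference between the separate, relaxed molecules of the two sides. At B3LYP/def2-SVP this step's reaction energy is -26.6 kcal/mol; at B3LYP-D3(BJ)/def2-SVP it is -30.8 kcal/mol; the shift is -4.2 kcal/mol. Among the 73 steps counted for this class, the same change of level shifts the reaction energy by -5.1 kcal/mol in the median, by -5.7 kcal/mol to -4.2 kcal/mol in eight of ten; among those counted, this step lies at the upper end of that span. As to a further step of the class, the estimate of the reaction energy at B3LYP-D3(BJ)/def2-SVP is the value at B3LYP/def2-SVP less 5.1 kcal/mol, with a margin of 0.9 kcal/mol, that span's farthest reach from its median; the margin is on the shift between the two levels alone, not on how accurate either level is. Applied to this step, the rule turns -26.6 kcal/mol into -31.7 kcal/mol (less 5.1 kcal/mol), where B3LYP-D3(BJ)/def2-SVP gives -30.8 kcal/mol; the difference, 0.9 kcal/mol, is inside the margin. On the same geometries the more reliable ωB97M-V/def2-TZVP gives this step a reaction energy of -39.6 kcal/mol.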